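`FC(F)[C:1]#[N+:8][S-:3].C[C:7](C)=[CH:4]OC(F)(F)F`

Two new bonds have to be made on this board, C1-C4 and S3-C7, and the reaction as drawn is `FC(F)[C:1]#[N+:8][S-:3].C[C:7](C)=[CH:4]OC(F)(F)F>>C[C:7]1(C)[S:3][N:8]=[C:1](C(F)F)[C@H:4]1OC(F)(F)F`.

Nothing in the drawing breaks outright. C1-N8 is drawn triple on the left and double on the right, and C4-C7 drops to a single bond. Let us read the partners atom by atom. In `FC(F)[C:1]#[N+:8][S-:3]`, C1 carries the difluoromethyl group and is bonded to N8, and N8 is bonded to S3; the formal plus stands on N8 and the formal minus on S3. In `C[C:7](C)=[CH:4]OC(F)(F)F`, C7 carries two methyl groups, while C4 carries one hydrogen and the trifluoromethoxy group. The new bonds join C1 to C4 and S3 to C7. The drawn product is a five-membered ring of sulfur, nitrogen and three carbons, and it carries no formal charges.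

As drawn, from left to right, this step is a 1,3-dipolar cycloaddition of a nitrile sulfide to an alkene.

We locate the saddle point and the minima on both sides at B3LYP-D3(BJ)/def2-SVP in gas phase. The level is B3LYP-D3(BJ)/def2-SVP in the gas phase and the energies are given in electronic energy, unless something else is named; a barrier is counted from the separated molecules.

Three questions go up on the board. How high is the saddle point above the two separated molecules? What barrier does each of the other levels give on this set of optimised structures? How far does each of those numbers stand from the value at the level of the optimisation?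

We start from a barrier of 4.3 kcal/mol in electronic energy above the separated molecules at B3LYP-D3(BJ)/def2-SVP in the gas phase. Now the single points, one name after another. The calculation gives a barrier of 13.7 kcal/mol in electronic energy above the separated molecules at B3LYP/6-31G(d)//B3LYP-D3(BJ)/def2-SVP in the gas phase. Beside it we write a barrier of 4.1 kcal/mol in electronic energy above the separated molecules at B3LYP-D3(BJ)/6-31G(d)//B3LYP-D3(BJ)/def2-SVP in the gas phase. Moving along the board, we reach a barrier of 8.8 kcal/mol in electronic energy above the separated molecules at B3LYP-D3(BJ)/def2-TZVP//B3LYP-D3(BJ)/def2-SVP in the gas phase. The next entry is a barrier of 11.2 kcal/mol in electronic energy above the separated molecules at M06-2X/def2-TZVP//B3LYP-D3(BJ)/def2-SVP in the gas phase. The line closes with a barrier of 8.0 kcal/mol in electronic energy above the separated molecules at ωB97X-D/def2-SVP//B3LYP-D3(BJ)/def2-SVP in the gas phase.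

Now the reaction energies, on a line of their own. We open with a reaction energy of -49.2 kcal/mol in electronic energy between the separate, relaxed molecules of the two sides at B3LYP-D3(BJ)/def2-SVP in the gas phase. Under it stands a reaction energy of -39.6 kcal/mol in electronic energy between the separate, relaxed molecules of the two sides at B3LYP/6-31G(d)//B3LYP-D3(BJ)/def2-SVP in the gas phase. Then we add a reaction energy of -50.3 kcal/mol in electronic energy between the separate, relaxed molecules of the two sides at B3LYP-D3(BJ)/6-31G(d)//B3LYP-D3(BJ)/def2-SVP in the gas phase. The single points continue with a reaction energy of -44.2 kcal/mol in electronic energy between the separate, relaxed molecules of the two sides at B3LYP-D3(BJ)/def2-TZVP//B3LYP-D3(BJ)/def2-SVP in the gas phase. The list goes on to a reaction energy of -50.3 kcal/mol in electronic energy between the separate, relaxed molecules of the two sides at M06-2X/def2-TZVP//B3LYP-D3(BJ)/def2-SVP in the gas phase. It closes with a reaction energy of -55.6 kcal/mol in electronic energy between the separate, relaxed molecules of the two sides at ωB97X-D/def2-SVP//B3LYP-D3(BJ)/def2-SVP in the gas phase.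

Back to the saddle point, then, and to the third question, taking the five other levels in the order we have used so far. We begin at the top of the list: in electronic energy in the gas phase, the change from B3LYP-D3(BJ)/def2-SVP to B3LYP/6-31G(d)//B3LYP-D3(BJ)/def2-SVP raises the barrier, counted from the separated molecules, by 9.4 kcal/mol. On the second line of the board, in electronic energy in the gas phase, the change from B3LYP-D3(BJ)/def2-SVP to B3LYP-D3(BJ)/6-31G(d)//B3LYP-D3(BJ)/def2-SVP moves the barrier, counted from the separated molecules, by 0.2 kcal/mol, which counts as about the same. On the third line, in electronic energy in the gas phase, the change from B3LYP-D3(BJ)/def2-SVP to B3LYP-D3(BJ)/def2-TZVP//B3LYP-D3(BJ)/def2-SVP raises the barrier, counted from the separated molecules, by 4.5 kcal/mol. On the fourth, in electronic energy in the gas phase, the change from B3LYP-D3(BJ)/def2-SVP to M06-2X/def2-TZVP//B3LYP-D3(BJ)/def2-SVP raises the barrier, counted from the separated molecules, by 6.9 kcal/mol. The fifth line remains, and there in electronic energy in the gas phase, the change from B3LYP-D3(BJ)/def2-SVP to ωB97X-D/def2-SVP//B3LYP-D3(BJ)/def2-SVP raises the barrier, counted from the separated molecules, by 3.7 kcal/mol.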